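As a bench chemist I start with what is attached where. In the chain `CO/[CH:3]=[CH:6]/[CH:2]=[CH:9]/C`, a methoxy group sits on C3 at one end and a methyl group sits on C9 at the other. In the five-membered lactone `O=C1OC[CH:4]=[CH:7]1`, C7 is next to the carbonyl carbon, and C4 is next to the ring's methylene group. The step as drawn is `CO/[CH:3]=[CH:6]/[CH:2]=[CH:9]/C.O=C1OC[CH:4]=[CH:7]1>>CO[C@@H:3]1[CH:6]=[CH:2][C@H:9](C)[C@@H:4]2COC(=O)[C@H:7]12`.

As drawn, from left to right, this step is a Diels-Alder reaction.

Two new bonds appear: C9-C4 forms and C3-C7 forms, and a six-membered ring closes. C2-C6 rises to a double bond. C9-C2 and C6-C3 each drop to a single bond, and C4-C7 drops to a single bond as well.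

From the structures one would expect the carbonyl next to C7 to pull electron density out of C4-C7. The forecaster reasoned that the methoxy group on C3 would enrich the diene and that the methyl group on C9 would do so more weakly. It reasoned that a lactone with a single activating carbonyl would be a modest partner. The forecaster mistakenly thought that joining C3 to C7 would be the poorer match of the two possible pairings, when this is the better match, with the diene's nucleophilic end, C9, bonding to the lactone's electrophilic beta carbon, C4. It thought that the diene would also have to pay to reach its s-cis form. The forecaster concluded that the barrier would sit somewhat above a well-matched case. The forecaster reasoned that trading two pi bonds for two sigma bonds would make the step strongly exothermic.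

Now for the energies. Unless the sentence names something else, read every energy as electronic energy at ωB97M-V/def2-TZVP on geometries from B3LYP-D3(BJ)/def2-SVP in the gas phase and every barrier as measured from the separated molecules.

For this saddle point the calculation finds a barrier of 17.5 kcal/mol at ωB97M-V/def2-TZVP//B3LYP-D3(BJ)/def2-SVP in the gas phase, in electronic energy, above the separated molecules. The blind forecast of 19.0 kcal/mol for the barrier in electronic energy above the separated molecules at ωB97M-V/def2-TZVP//B3LYP-D3(BJ)/def2-SVP in the gas phase was 1.5 kcal/mol too high, which counts as a hit.

Zero-point energy comes next, with a barrier of 19.4 kcal/mol at ωB97M-V/def2-TZVP//B3LYP-D3(BJ)/def2-SVP in the gas phase, in electronic energy with zero-point energy, above the separated molecules.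

The enthalpy of activation is the difference in heat content between the transition state and the separated molecules, with zero-point and thermal motion counted in. On that footing the step shows a barrier of 18.6 kcal/mol at ωB97M-V/def2-TZVP//B3LYP-D3(BJ)/def2-SVP in the gas phase, in enthalpy, above the separated molecules.

Free energy brings a barrier of 33.2 kcal/mol at ωB97M-V/def2-TZVP//B3LYP-D3(BJ)/def2-SVP in the gas phase, in free energy (harmonic, 1 atm), above the separated molecules. Treating the low modes differently gives a barrier of 33.6 kcal/mol at ωB97M-V/def2-TZVP//B3LYP-D3(BJ)/def2-SVP in the gas phase, in free energy (low modes after Grimme, 1 atm), above the separated molecules. A change of standard state gives a barrier of 31.3 kcal/mol at ωB97M-V/def2-TZVP//B3LYP-D3(BJ)/def2-SVP in the gas phase, in free energy (harmonic, 1 M), above the separated molecules. With both changes the step has a barrier of 31.7 kcal/mol at ωB97M-V/def2-TZVP//B3LYP-D3(BJ)/def2-SVP in the gas phase, in free energy (low modes after Grimme, 1 M), above the separated molecules.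

That leaves where the step leads. The path ends with a reaction energy of -27.3 kcal/mol at ωB97M-V/def2-TZVP//B3LYP-D3(BJ)/def2-SVP in the gas phase, in electronic energy, between the minima at the two ends of the path. The geometry method gives a reaction energy of -23.4 kcal/mol at B3LYP-D3(BJ)/def2-SVP in the gas phase, in electronic energy, between the minima at the two ends of the path. The calculation also finds a reaction energy of -35.9 kcal/mol at ωB97M-V/def2-TZVP//B3LYP-D3(BJ)/def2-SVP in the gas phase, in electronic energy, between the separate, relaxed molecules of the two sides. The blind forecast of -38.0 kcal/mol for the reaction energy in electronic energy between the separate, relaxed molecules of the two sides at ωB97M-V/def2-TZVP//B3LYP-D3(BJ)/def2-SVP in the gas phase was 2.1 kcal/mol too low.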